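How does this ketone end up inside a ring, and how high is the climb on the way there?

Start with what the drawing shows: `[CH:2]#[N+:4][NH-:5].CC[C:6](C(C)(C)C)=[O:8]>>CC[C@@:6]1(C(C)(C)C)[NH:5][N:4]=[CH:2][O:8]1`. C6 carries an ethyl group and a tert-butyl group and is doubly bonded to O8. C2 carries one hydrogen and is triply bonded to N4, which bears a formal positive charge. N5 carries one hydrogen and a formal negative charge. Partner A is `[CH:2]#[N+:4][NH-:5]`, which bears C2, N4 and N5, and partner B is `CC[C:6](=[O:8])C(C)(C)C`, which bears C6 and O8.

As drawn, from left to right, this step is a 1,3-dipolar cycloaddition of a nitrile imine to a carbonyl group.

Two bonds have to form, C2-O8 and N5-C6, and they close a ring of five atoms. C2-N4 drops to a double bond, and O8-C6 drops to a single bond. So the questions are these. How long are the new bonds at the saddle point? How far has each come? Which partner pays more to get into shape?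

The saddle point has a single imaginary frequency of 404i cm-1, and its optimised structure shows C2-O8 at 2.02 Å and N5-C6 at 2.23 Å at the transition state. To judge progress we need a measure: bond orders are Wiberg bond orders in the IAO basis and charges are IAO charges, at B3LYP-D3(BJ)/def2-SVP. C2-O8 has covered 27% of the way to its product bond order at the transition state, and N5-C6 has covered 28% of the way to its product bond order. N5-C6 and C2-O8 are about equally far along at the transition state. The bonds of the old framework show a C2-N4 bond order of 2.14 at the transition state, an O8-C6 bond order of 1.55 and an N4-N5 bond order of 1.39. This is an early transition state, and the path has a single stage.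

Now the energies. Here the level is ωB97M-V/def2-TZVP//B3LYP-D3(BJ)/def2-SVP in the gas phase, energies are told in electronic energy and a barrier is measured from the complex of the two partners, save where something else is named. For the climb itself, the calculation gives a barrier of 14.6 kcal/mol in electronic energy above the complex of the two partners at ωB97M-V/def2-TZVP//B3LYP-D3(BJ)/def2-SVP in the gas phase.

What does bending each partner into shape cost? The electronic distortion energy of partner B at B3LYP-D3(BJ)/def2-SVP in the gas phase, 6.9 kcal/mol, is smaller than that of partner A, 18.5 kcal/mol. Set beside these costs stands an electronic interaction energy of -19.7 kcal/mol between the two distorted partners at the transition state at B3LYP-D3(BJ)/def2-SVP in the gas phase.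

And where does the step end? The path closes with a reaction energy of -48.6 kcal/mol in electronic energy between the minima at the two ends of the path at ωB97M-V/def2-TZVP//B3LYP-D3(BJ)/def2-SVP in the gas phase.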